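What has to happen to the bonds in `C[C:3]1=[CH:1][CH2:2][S:5](=O)(=O)[CH2:6][CH:4]=[C:7]1C#N>>C/[C:3]([CH:1]=[CH2:2])=[C:7](\C#N)[CH:4]=[CH2:6].O=[S:5]=O`?

Two bonds have to break, C2-S5 and C6-S5, and none has to be made between atoms that start out unbonded.

The step drawn here, read from left to right, is a cheletropic loss of sulfur dioxide from a 2,7-dihydrothiepine 1,1-dioxide to a hexa-1,3,5-triene whose middle double bond is cis along the chain.

In the triene that forms, the chain runs cis through the middle double bond, so the two other groups on that bond, one of them a methyl group, stand cis to each other; whether the bond is labelled E or Z depends only on the priority ranks of its groups.

The reactant is a seven-membered ring of S5, C2, C1, C3, C7, C4 and C6. S5 carries two oxygens, each by a double bond, and its two carbon neighbours, C2 and C6, are methylene carbons. C1 and C4 each carry one hydrogen. C3 bears the methyl group and C7 bears the cyano group. The two ring double bonds lie between C1 and C3 and between C4 and C7.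

The six ring carbons make up the chain of the triene, with C2 and C6 as its methylene ends. Along that chain, C2-C1 rises to a double bond and C1-C3 drops to a single bond. C3-C7 rises to a double bond, C7-C4 drops to a single bond, and C4-C6 rises to a double bond. S5 and its two oxygens make up the second product, sulfur dioxide.

No structure was relaxed in a solvent model: each such model acts on the gas-phase geometries as they are; as its zero a barrier has the reactant at its lowest located minimum; barriers are told in electronic energy, at B3LYP-D3(BJ)/def2-SVP.

For this step the calculation gives a barrier of 21.3 kcal/mol in the gas phase and of 22.0 kcal/mol in a conductor-like polarizable continuum model of toluene; that makes a shift of +0.7 kcal/mol.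

Across the 137 steps counted in this class, the shift of the barrier has +0.6 kcal/mol as its median and +0.1 kcal/mol to +0.8 kcal/mol as the span of eight in ten; this step is one of the counted; it lies within that span.

Turning to a further step of this class, the class's rule gives that step's barrier in the conductor-like model of toluene as the one in the gas phase plus 0.6 kcal/mol; the margin that goes with the estimate is 0.5 kcal/mol, the farthest that the span runs from its median; the margin tells how well the one medium's barrier can stand in for the other's, nothing on the continuum model's accuracy; more than half of the median shift is margin here (0.5 kcal/mol of 0.6 kcal/mol): the direction carries to a further step, the size much less so.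

Carried out on this step, the rule gives 21.3 kcal/mol plus 0.6 kcal/mol, that is 21.9 kcal/mol; in the conductor-like model of toluene the calculation finds 22.0 kcal/mol; the gap, 0.1 kcal/mol, lies inside the margin; the barrier in the gas phase, left as it is, lies 0.7 kcal/mol from the value computed in the conductor-like model of toluene. On the same geometries the more reliable ωB97M-V/def2-TZVP gives this step a gas-phase barrier of 37.7 kcal/mol.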